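Let us start with the bonds. In `C[Si](C)(C)/[CH:5]=[CH:4]/[O:6][CH2:1]/[CH:2]=[CH:8]\C` one bond has to be made, C5-C8, which forms between the silyl-bearing vinyl carbon and the methyl-bearing end of the butenyl group. One bond has to go: O6-C1 breaks. Around them, C4-O6 rises to a double bond, C1-C2 rises to a double bond, C5-C4 drops to a single bond, and C2-C8 drops to a single bond. What we draw on the right is `C[Si](C)(C)[C@@H:5]([C@H:8](C)[CH:2]=[CH2:1])[CH:4]=[O:6]`, an aldehyde with a vinyl group and two new stereocentres, at C5 and C8. The reacting atoms form a ring of six atoms at the saddle point, and the optimised shape is a boat.

How high is this saddle point, then, and what do we mean when we quote one figure for it? We need a convention, and ours is this: barriers are counted from the reactant at its lowest located minimum; unless something else is named they are given in electronic energy, in the gas phase, at ωB97M-V/def2-TZVP//B3LYP-D3(BJ)/def2-SVP. For the bare climb the calculation finds a barrier in electronic energy above the reactant at its lowest located minimum at ωB97M-V/def2-TZVP//B3LYP-D3(BJ)/def2-SVP in the gas phase that comes to 38.8 kcal/mol.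

Now we turn to the kinds of energy. With the vibrational ground state included we have a barrier in electronic energy with zero-point energy above the reactant at its lowest located minimum at ωB97M-V/def2-TZVP//B3LYP-D3(BJ)/def2-SVP in the gas phase that comes to 37.1 kcal/mol. Thermal terms come next, and we write down a barrier in enthalpy above the reactant at its lowest located minimum at ωB97M-V/def2-TZVP//B3LYP-D3(BJ)/def2-SVP in the gas phase that comes to 36.8 kcal/mol. Then the entropy enters, and we obtain a barrier in free energy (harmonic, 1 atm) above the reactant at its lowest located minimum at ωB97M-V/def2-TZVP//B3LYP-D3(BJ)/def2-SVP in the gas phase that comes to 38.4 kcal/mol. At the geometry's own level, going from electronic energy to free energy (harmonic, 1 atm) at B3LYP-D3(BJ)/def2-SVP in the gas phase moves the barrier, counted from the reactant at its lowest located minimum, by 0.5 kcal/mol, which counts as about the same.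

What about the soft vibrations? In the treatment after Grimme, the entropy of each vibration is placed between that of a harmonic oscillator and that of a free rotor, closer to the rotor the softer the vibration is, while zero-point energy and enthalpy stay harmonic. Treated that way, the same saddle point shows a barrier in free energy (low modes after Grimme, 1 atm) above the reactant at its lowest located minimum at ωB97M-V/def2-TZVP//B3LYP-D3(BJ)/def2-SVP in the gas phase that comes to 37.8 kcal/mol.

Next question: what do other levels say on the same geometries? Side by side, with the saddle point and the minima on both sides kept as optimised at B3LYP-D3(BJ)/def2-SVP, the barrier in electronic energy above the reactant at its lowest located minimum in the gas phase comes to 32.1 kcal/mol at B3LYP-D3(BJ)/def2-SVP, 30.6 kcal/mol at B3LYP-D3(BJ)/def2-TZVP, 39.0 kcal/mol at M06-2X/6-311+G(d,p), 36.2 kcal/mol at PBE0-D3(BJ)/def2-SVP and 38.8 kcal/mol at ωB97M-V/def2-TZVP. Against the geometry's own level, set against B3LYP-D3(BJ)/def2-SVP, B3LYP-D3(BJ)/def2-TZVP//B3LYP-D3(BJ)/def2-SVP lowers the barrier, counted from the reactant at its lowest located minimum, by 1.5 kcal/mol, both in electronic energy in the gas phase. Another functional: set against B3LYP-D3(BJ)/def2-SVP, M06-2X/6-311+G(d,p)//B3LYP-D3(BJ)/def2-SVP raises the barrier, counted from the reactant at its lowest located minimum, by 6.8 kcal/mol, both in electronic energy in the gas phase. And the next one: set against B3LYP-D3(BJ)/def2-SVP, PBE0-D3(BJ)/def2-SVP//B3LYP-D3(BJ)/def2-SVP raises the barrier, counted from the reactant at its lowest located minimum, by 4.1 kcal/mol, both in electronic energy in the gas phase.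

And a surrounding medium? For the first continuum, going from the gas phase to a conductor-like polarizable continuum model of acetonitrile at B3LYP-D3(BJ)/def2-SVP, in electronic energy, lowers the barrier, counted from the reactant at its lowest located minimum, by 1.9 kcal/mol. With the other model of that solvent, going from the gas phase to the SMD (solvation model based on density) continuum model of acetonitrile at B3LYP-D3(BJ)/def2-SVP, in electronic energy, lowers the barrier, counted from the reactant at its lowest located minimum, by 1.1 kcal/mol. For the second solvent, going from the gas phase to a conductor-like polarizable continuum model of toluene at B3LYP-D3(BJ)/def2-SVP, in electronic energy, moves the barrier, counted from the reactant at its lowest located minimum, by 1.0 kcal/mol, which counts as about the same, and going from the gas phase to the SMD (solvation model based on density) continuum model of toluene at B3LYP-D3(BJ)/def2-SVP, in electronic energy, moves the barrier, counted from the reactant at its lowest located minimum, by 0.5 kcal/mol, which counts as about the same.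

One item is still open on our board, the standard state, and for it we note a barrier in free energy (low modes after Grimme, 1 M) above the reactant at its lowest located minimum at ωB97M-V/def2-TZVP//B3LYP-D3(BJ)/def2-SVP in the gas phase that comes to 37.8 kcal/mol.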